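As someone who makes molecules for a living, I start with what a forecaster of this step could see: the drawn structures and the bonds that change, while it could see no number from the calculation. The step as drawn is `c1(noc(n1)-c1cc2ccccc2[nH]1)/[NH+:1]=[C:9](\C)c1ccc(cc1)F.[c:7]1([nH:8]cc[cH:4]1)C.c1c(OP(Oc2ccccc2)(=O)[O-])cccc1>>o1nc([NH:1][C@:9](c2ccc(F)cc2)(C)[C@H:4]2C=C[NH+:8]=[C:7]2C)nc1-c1cc2ccccc2[nH]1.P([O-])(Oc1ccccc1)(Oc1ccccc1)=O`. What happens here is an addition of an indole or pyrrole to an iminium ion, with a phosphate beside both. In the substrate, C9 carries a methyl group, a fluorophenyl ring and N1, and N1 bears the positive charge. In the pyrrole reactant, C4 is the ring carbon next to C7, and C7 bears the methyl group. In the product, C9-C4 is a new single bond, C9-N1 and C4-C7 are drawn single, and C7-N8 is drawn double. The diphenyl phosphate stands unchanged on both sides.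

The forecaster reasoned that the positive charge and the oxadiazole on N1 should activate C9. It reasoned that the phosphate would temper this by pulling the proton on N1 almost across. The pyrrole ring would have to give up its aromatic character, and attack at C4 was expected to be less favourable than attack at the alpha position. The forecaster judged the loss of aromatic character and the making of a quaternary centre at C9 to be the main costs. The product was expected to be a non-aromatic cation paired with the phosphate, so the step should be uphill and the saddle point should be fairly late. The forecaster inferred a figure for the barrier from these costs. The forecaster inferred a distance for C9-C4 from a late saddle point with two substituted carbons meeting.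

Now to the calculation. From here on, gas-phase free energy (298 K, 1 atm, Grimme's treatment of low modes) is meant, counted from the minimum at the start of the path, unless said otherwise; in that minimum the molecules form one complex. The origin of both geometries and energies is OrbMol v2 (a neural network potential). For this step the calculation returns a 21.9 kcal/mol barrier, and the blind guess of 18.0 kcal/mol for the barrier proved 3.9 kcal/mol too low. The step as a whole comes with a reaction energy of 16.8 kcal/mol, from one end of the path to the other, the products lying together as an ion pair. The path started from one starting conformer.

Next, the bonds at the saddle point. The bond orders are of Wiberg's kind, taken from GFN2-xTB. On the iminium side the structure has C9-N1 with a bond order of 1.21 in the transition structure. In the pyrrole ring it has C4-C7 with a bond order of 1.20 and C7-N8 with a bond order of 1.46. The new bond stands with C9-C4 with a bond order of 0.47. The product side has C9-C4 of length 1.61 Å at the product end of the path. Next comes C9-C4 at 1.99 Å at the saddle, and the guess of 2.05 Å for C9-C4 turned out 0.06 Å too long. The potential imitates ωB97M-V in def2-TZVPD. A correction fitted to DFT on steps of this kind raised the energy of the saddle point by four tenths of a kcal/mol.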